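`C[Si](C)(C)C[C@@H:4]1[CH:1]=[CH:6][CH2:3][S@@:9](=O)[O:2]1`

The bonds change in a ring of six atoms: C4, C1, C6, C3, S9 and O2, read in that order round the ring, with O2 closing back onto C4. C4 carries the trimethylsilylmethyl group and is joined to O2, C1 and one hydrogen. C1 and C6 share the one carbon-carbon double bond of the ring. C3 is a methylene group between C6 and S9. S9 stands between C3 and O2 and carries a second oxygen outside the ring, drawn double. Both C4 and S9 are drawn as stereocentres.

As drawn, the reaction is `C[Si](C)(C)C[C@@H:4]1[CH:1]=[CH:6][CH2:3][S@@:9](=O)[O:2]1>>C[Si](C)(C)C/[CH:4]=[CH:1]\[CH:6]=[CH2:3].O=[S:9]=[O:2]`. As drawn, from left to right, this step is a retro-hetero-Diels-Alder loss of sulfur dioxide from a sultine to a diene.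

On the right-hand side the four carbons C4, C1, C6 and C3 stand as an open chain, with the trimethylsilylmethyl group still on C4, and S9 has left with O2 and the outer oxygen as sulfur dioxide. Two bonds break, C3-S9 and C4-O2. C3-C6 rises to a double bond, C1-C4 rises to a double bond, C6-C1 drops to a single bond, and O2-S9 rises to a double bond. At the transition state the reacting atoms form a ring of six atoms, in an endo shape.

Open here are the height of the climb, the place of its top along the path and the energy balance of the whole step. For the energies, barriers are counted from the minimum at the reactant end of the path; unless something else is named they are given in electronic energy, in the gas phase, at B3LYP-D3(BJ)/def2-SVP. For the bonds, by bond order is meant the Wiberg bond order in the IAO basis, by charge the IAO charge. The path runs in one stage.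

The two bonds to watch along the path are C3-S9 and C4-O2. At 2% of the stretch of the path in which the bonds change the electronic energy at B3LYP-D3(BJ)/def2-SVP in the gas phase is 5.5 kcal/mol above the minimum at the reactant end of the path, with C3-S9 at 1.90 Å (bond order 0.79), C4-O2 at 1.47 Å (0.88).

In the stretch where C3-S9 and C4-O2 break, where does the transition state lie? The transition state comes at 45% of the stretch of the path in which the bonds change. How high does it stand over the ring with C3-S9 and C4-O2 in place? The calculation finds a 22.1 kcal/mol barrier in electronic energy above the minimum at the reactant end of the path at B3LYP-D3(BJ)/def2-SVP in the gas phase. Beside it stands a 27.8 kcal/mol barrier in electronic energy above the minimum at the reactant end of the path at ωB97M-V/def2-TZVP//B3LYP-D3(BJ)/def2-SVP in the gas phase. How far have the bond changes around C3-S9 and C4-O2 come at that point? Judged by how far the bond changes have come at the transition state, 58% on average (under 40% early, over 60% late), the transition state is central; the per cent of the stretch says where it lies on the way, which is another measure.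

Turn once more to C3-S9 and C4-O2, the two bonds that hold the sulfur dioxide unit to the four carbons. At 96% of the stretch of the path in which the bonds change the electronic energy at B3LYP-D3(BJ)/def2-SVP in the gas phase is 13.1 kcal/mol above the minimum at the reactant end of the path, with C3-S9 at 2.72 Å (bond order 0.11), C4-O2 at 2.65 Å (0.04).

The point at 96% of that stretch is not the path's end: its energy stands 4.4 kcal/mol above the minimum at the product end of the path. For the whole step the calculation gives a reaction energy in electronic energy between the minima at the two ends of the path at B3LYP-D3(BJ)/def2-SVP in the gas phase that comes to 8.7 kcal/mol.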